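The reaction as drawn is `[BH3-:9][NH3+:5].CC(C)(OC(F)(F)F)[CH:4]=[O:3]>>[BH2:9][NH2:5].CC(C)(OC(F)(F)F)[CH2:4][OH:3]`. The amine borane `[BH3-:9][NH3+:5]` has B9 and N5 joined directly, and these two atoms carry only hydrogens beyond each other: three on B9, among them H9, and three on N5, among them H5. B9 bears a formal negative charge and N5 a formal positive one. The aldehyde `CC(C)([CH:4]=[O:3])OC(F)(F)F` has its carbonyl group at C4 and O3. O3 bears nothing beyond C4. C4 carries one hydrogen of its own, which stays there throughout, and is bonded to one further carbon. That neighbouring carbon is quaternary: it bears two methyl groups and a trifluoromethoxy group, whose oxygen links it to the trifluoromethyl carbon. All the carbon framework and all three fluorines therefore stand on the aldehyde, on the carbon next to C4 and beyond it.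

The step drawn here, read from left to right, is a transfer of two hydrogens from an amine borane to a carbonyl group.

Four bonds to hydrogen are at stake. H5-N5 breaks and H5-O3 forms, which carries H5 from nitrogen to the carbonyl oxygen. B9-H9 breaks and H9-C4 forms, which carries H9 from boron to the carbonyl carbon. C4-O3 drops to a single bond. Two bonds form and two break, and each of the four involves a hydrogen. On the right-hand side, the alcohol `CC(C)([CH2:4][OH:3])OC(F)(F)F` has two hydrogens on C4, H9 and the one it already held, and O3 carries the former H5 as a hydroxyl group. The quaternary carbon with its two methyl groups and its trifluoromethoxy group stands as it did. The other product, `[BH2:9][NH2:5]`, keeps B9 bonded to N5, with two hydrogens on each atom, and the formal charges of the amine borane are gone as drawn. The bond between B9 and N5 is drawn as a single line on both sides. Boron and nitrogen each give up one hydrogen, and the carbonyl group takes up one at each of its ends. The path followed from the saddle point down to both ends is the measure of how far these four bonds have come.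

A bond's progress is the share made of its change in Wiberg bond order from end to end of the path; the energies, electronic, in the gas phase, at B3LYP-D3(BJ)/def2-SVP, count from the complex of the two partners. The step has a barrier of 6.6 kcal/mol and a reaction energy of -19.7 kcal/mol. The saddle point has H5-O3 at 1.43 Å (bond order 0.24), H9-C4 at 1.43 Å (bond order 0.38), H5-N5 at 1.11 Å (bond order 0.65) and B9-H9 at 1.35 Å (bond order 0.55). On the mean the four forming and breaking bonds have come 33% of their way at the saddle point; the 166 steps of its class computed alike show a median of 38%, eight of ten between 34% and 40%: this step lies at the lower edge of that span, within a point of its end. Halved at the median of their reaction energies, -16.4 kcal/mol, these steps show a median of 36% at the saddle points of the more downhill half and of 39% in the other half: in this class the bonds have come less far at the saddle points of the more downhill steps; this step is of the more downhill half. Its class beside two others computed alike, in the order of their median reaction energies; each gives that median and the median of how far the bonds have come at the saddle points: 3,898 steps of the kind a Diels-Alder reaction: -35.0 kcal/mol, 35%; this step's own class, 166 steps: -16.4 kcal/mol, 38%; 221 steps of the kind a Diels-Alder reaction of an azine with an alkene: -6.9 kcal/mol, 42%. On a next step of this step's class allow for 4 points to either side of the class's median: eight of ten or more of its steps lie within that; less far the more downhill that next step is. At the more reliable ωB97M-V/def2-TZVP the median reaction energy for the Diels-Alder reaction of an azine with an alkene would be about -13 kcal/mol in place of -6.9 kcal/mol.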